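Take the two molecules as drawn. In `COC(=O)[N-:9][N+:7](C)=[CH2:1]` the methylene end C1 is double-bonded to N7, which carries a methyl group, and N9 next to it carries the ester group. In `C[C:5](CO)=[CH2:3]` the alkene joins a bare methylene, C3, to C5, and C5 carries a methyl group and a hydroxymethyl group. What can these two do? C1 and N9 are the ends of the dipole, C3 and C5 the ends of the alkene, and each end of one must find an end of the other.

Here is the fork. In one pair of paths C1-C3 forms and N9-C5 forms, giving the substituted carbon at nitrogen, as in `COC(=O)[N:9]1[N:7](C)[CH2:1][CH2:3][C@@:5]1(C)CO`. In the other pair C1-C5 forms and N9-C3 forms, giving the substituted carbon at carbon, as in `COC(=O)[N:9]1[CH2:3][C@@:5](C)(CO)[CH2:1][N:7]1C`. A five-membered ring closes in every product. On every path C1-N7 drops to a single bond and C3-C5 drops to a single bond. Each pair then divides by name into an endo path and an exo path. You now have four: the endo substituted carbon at nitrogen path, the exo substituted carbon at nitrogen path, the exo substituted carbon at carbon path and the endo substituted carbon at carbon path.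

What would you expect from the structures alone? We have a blind forecast to go by. The forecaster reasoned that the carbon-carbon bond would be the more developed of the two new bonds at the transition state. The forecaster reasoned that C1 should therefore attach to the bare C3 while the longer N9-C5 bond would tolerate the substitution on C5. The forecaster thought that the polarisation of the dipole would send its carbon end to the less substituted alkene carbon. The forecaster expected that both paths at nitrogen would have smaller barriers than both paths at carbon. The forecaster expected that the hydroxyl would reach the carbonyl oxygen of the ester group on the endo path at nitrogen, and that this path would have the smallest barrier of all. The forecaster thought that the exo path at nitrogen would come next. The forecaster expected that the hydroxymethyl group would stand too far from that oxygen on the paths at carbon, and that the endo orientation there would mainly meet the methyl on N7. The forecaster judged that the exo path at carbon would come next and that the endo path at carbon would have the largest barrier of the four.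

For the energies, unless the sentence names something else, read every energy as electronic energy at ωB97M-V/def2-TZVP on geometries from B3LYP-D3(BJ)/def2-SVP in the gas phase and every barrier as measured from the separated molecules. On the sequence of the four, the blind forecast that the barriers would rise in the order the endo substituted carbon at nitrogen path, the exo substituted carbon at nitrogen path, the exo substituted carbon at carbon path and the endo substituted carbon at carbon path holds as far as the calculation tells them apart: in rising order of the barrier in electronic energy above the separated molecules at ωB97M-V/def2-TZVP//B3LYP-D3(BJ)/def2-SVP in the gas phase: the endo substituted carbon at nitrogen path, 1.0 kcal/mol; the exo substituted carbon at nitrogen path, 2.5 kcal/mol; the endo substituted carbon at carbon path, 9.3 kcal/mol, and the exo substituted carbon at carbon path, 9.5 kcal/mol, about the same.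

Now walk along each path to its transition state. One convention comes along: the bond orders are of Wiberg's kind, in the IAO basis, at B3LYP-D3(BJ)/def2-SVP. What does the saddle point look like on the endo path at nitrogen? In the calculation the structure has 2.15 Å for C1-C3 and 2.44 Å for N9-C5 at the transition state of the endo substituted carbon at nitrogen path. On average the two forming bonds stand at 30% of their change in bond order. At the transition state of the endo substituted carbon at nitrogen path, C1-C3 is further along than N9-C5.

Turn to the exo path at nitrogen, where the optimised structure has 2.24 Å for C1-C3 and 2.46 Å for N9-C5 at the transition state of the exo substituted carbon at nitrogen path. On average the two forming bonds stand at 26% of their change in bond order.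

Cross the fork to the exo path at carbon, with 2.26 Å for C1-C5 and 2.19 Å for N9-C3 at the transition state of the exo substituted carbon at carbon path. On average the two forming bonds stand at 33% of their change in bond order. The endo path at carbon comes with 2.25 Å for C1-C5 and 2.22 Å for N9-C3 at the transition state of the endo substituted carbon at carbon path. On average the two forming bonds stand at 33% of their change in bond order.

Where on the path do these four saddle points stand? The transition state is early in all four paths.

What of the two paths at nitrogen, side by side? The endo substituted carbon at nitrogen path is favoured over the exo substituted carbon at nitrogen path, of the paths computed. For the gap between them, the calculation finds that the barrier in electronic energy above the separated molecules at ωB97M-V/def2-TZVP//B3LYP-D3(BJ)/def2-SVP in the gas phase of the exo substituted carbon at nitrogen path lies 1.5 kcal/mol above that of the endo substituted carbon at nitrogen path. Across the fork, the computed comparison is that the barrier in electronic energy above the separated molecules at ωB97M-V/def2-TZVP//B3LYP-D3(BJ)/def2-SVP in the gas phase of the endo substituted carbon at carbon path lies 8.3 kcal/mol above that of the endo substituted carbon at nitrogen path. The remaining path enters as well: the barrier in electronic energy above the separated molecules at ωB97M-V/def2-TZVP//B3LYP-D3(BJ)/def2-SVP in the gas phase of the endo substituted carbon at nitrogen path lies 8.5 kcal/mol below that of the exo substituted carbon at carbon path.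

How evenly do the two forming bonds develop on each path? In rising order of the synchronicity at the transition state: the endo substituted carbon at nitrogen path, 0.72, and the exo substituted carbon at nitrogen path, 0.73, about the same; the endo substituted carbon at carbon path, 0.94, and the exo substituted carbon at carbon path, 0.95, about the same.

Now the products. In rising order of the reaction energy in electronic energy between the separate, relaxed molecules of the two sides at ωB97M-V/def2-TZVP//B3LYP-D3(BJ)/def2-SVP in the gas phase: the endo substituted carbon at nitrogen path, -56.7 kcal/mol, and the exo substituted carbon at nitrogen path, -56.7 kcal/mol, about the same; the endo substituted carbon at carbon path, -54.5 kcal/mol, and the exo substituted carbon at carbon path, -54.5 kcal/mol, about the same. Does the reaction energy go along with the barrier here? Among the four paths, in every pair that differs in both, the lower barrier in electronic energy above the separated molecules at ωB97M-V/def2-TZVP//B3LYP-D3(BJ)/def2-SVP in the gas phase goes with the lower reaction energy between the separate, relaxed molecules of the two sides; in one further pair the barrier differs though the reaction energy does not.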